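`FC(F)(F)C[C:9](=[O:8])[CH2:5][SiH3:2]`

Si2-O8 forms in the reaction `FC(F)(F)C[C:9](=[O:8])[CH2:5][SiH3:2]>>FC(F)(F)C[C:9]([O:8][SiH3:2])=[CH2:5]`. Si2-C5 breaks in the same step. The step drawn here, read from left to right, is a 1,3-shift of a silyl group from carbon to oxygen. The reactant `[O:8]=[C:9]([CH2:5][SiH3:2])CC(F)(F)F` is a ketone: O8 is doubly bonded to the carbonyl carbon C9, and C9 carries two carbon neighbours. One of them is the methylene carbon C5, which bears the silyl group through Si2; the other is a methylene group capped by a trifluoromethyl group. Si2 carries three hydrogens in addition to its bond to C5. The product `[CH2:5]=[C:9](CC(F)(F)F)[O:8][SiH3:2]` is a silyl enol ether, in which O8 links Si2 to C9. C5 is here a terminal methylene end with two hydrogens. C5-C9 rises to a double bond. C9-O8 drops to a single bond. Each reaction energy is taken between the reactant and the product, each at its lowest located minimum; only the level of the energy changes: the geometries are those of B3LYP-D3(BJ)/def2-SVP; the comparison is of electronic energies in the gas phase. The reaction energy of this step is -6.3 kcal/mol at B3LYP-D3(BJ)/def2-SVP, -10.6 kcal/mol at B3LYP-D3(BJ)/def2-TZVP; the shift is -4.3 kcal/mol. For this class (203 counted steps), the median shift is -2.5 kcal/mol and eight of ten fall between -3.3 kcal/mol and -1.8 kcal/mol; this step is among those counted and lies under that span. As to a further step of the class, take 2.5 kcal/mol off the value at B3LYP-D3(BJ)/def2-SVP, and the result estimates its reaction energy at B3LYP-D3(BJ)/def2-TZVP, usually to within 0.8 kcal/mol (how far the span above reaches from its median); the margin is on the shift between the two levels alone, not on how accurate either level is. Applied to this step, the rule turns -6.3 kcal/mol into -8.8 kcal/mol (less 2.5 kcal/mol), against -10.6 kcal/mol at B3LYP-D3(BJ)/def2-TZVP, 1.8 kcal/mol away, outside the margin.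

How often such an estimate holds was counted on some computed cases of the class; for further cases it may hold less often.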